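Let us start with what stands on the reacting atoms. In `CC(C)(C)/[CH:1]=[CH:5]/[N+](=O)[O-]` the alkene carbon C1 carries the tert-butyl group and its neighbour C5 carries the nitro group, the two across the double bond from each other. The partner, `[CH:2]#[N+:6][NH-:7]`, is a chain of three atoms: C2 at one end with its hydrogen, N6 in the middle with the formal positive charge, N7 at the other end with a hydrogen and the formal negative charge.

We bring the two ends of that chain to the two alkene carbons. C2-C1 forms and N7-C5 forms. C1-C5 drops to a single bond, and C2-N6 drops to a double bond. What we draw on the right is `CC(C)(C)[C@H:1]1[CH:2]=[N:6][NH:7][C@@H:5]1[N+](=O)[O-]`, a five-membered heterocycle with the tert-butyl group and the nitro group on adjacent carbons. At the saddle point the reacting atoms form a ring of five atoms.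

How high is the climb to that saddle point, and how does the number depend on the level named with it? A convention before any number: barriers are counted from the separated molecules; unless something else is named they are given in electronic energy, in the gas phase, at B3LYP-D3(BJ)/def2-SVP. For the geometry's own level we write down a 1.0 kcal/mol barrier in electronic energy above the separated molecules at B3LYP-D3(BJ)/def2-SVP in the gas phase. The product side comes out as a -66.0 kcal/mol reaction energy in electronic energy between the separate, relaxed molecules of the two sides at B3LYP-D3(BJ)/def2-SVP in the gas phase.

What remains with the dispersion term taken away? We then have a 9.2 kcal/mol barrier in electronic energy above the separated molecules at B3LYP/def2-SVP//B3LYP-D3(BJ)/def2-SVP in the gas phase. Put as a shift, at B3LYP-D3(BJ)/def2-SVP, in electronic energy, the D3(BJ) dispersion term lowers the barrier, counted from the separated molecules, by 8.2 kcal/mol.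

Next we keep the dispersion term and change the basis set. The single points yield a 3.9 kcal/mol barrier in electronic energy above the separated molecules at B3LYP-D3(BJ)/def2-TZVP//B3LYP-D3(BJ)/def2-SVP in the gas phase. Set against B3LYP-D3(BJ)/def2-SVP, B3LYP-D3(BJ)/def2-TZVP//B3LYP-D3(BJ)/def2-SVP raises the barrier, counted from the separated molecules, by 2.8 kcal/mol, both in electronic energy in the gas phase.

Now the two levels of the next family. The computed value is a 1.4 kcal/mol barrier in electronic energy above the separated molecules at M06-2X/6-31G(d)//B3LYP-D3(BJ)/def2-SVP in the gas phase. Set against B3LYP-D3(BJ)/def2-SVP, M06-2X/6-31G(d)//B3LYP-D3(BJ)/def2-SVP moves the barrier, counted from the separated molecules, by 0.4 kcal/mol, which counts as about the same, both in electronic energy in the gas phase. Its sibling returns a 2.9 kcal/mol barrier in electronic energy above the separated molecules at M06-2X/6-311+G(d,p)//B3LYP-D3(BJ)/def2-SVP in the gas phase. Set against B3LYP-D3(BJ)/def2-SVP, M06-2X/6-311+G(d,p)//B3LYP-D3(BJ)/def2-SVP raises the barrier, counted from the separated molecules, by 1.9 kcal/mol, both in electronic energy in the gas phase.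

One level is left on the board, and it shows a 4.7 kcal/mol barrier in electronic energy above the separated molecules at ωB97M-V/def2-TZVP//B3LYP-D3(BJ)/def2-SVP in the gas phase. Set against B3LYP-D3(BJ)/def2-SVP, ωB97M-V/def2-TZVP//B3LYP-D3(BJ)/def2-SVP raises the barrier, counted from the separated molecules, by 3.6 kcal/mol, both in electronic energy in the gas phase.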